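Question: for the ring closure `CC(=O)[C:9]#[N+:1][N-:6]C.Cl[C:4]#[CH:3]>>CC(=O)[c:9]1[n:1][n:6](C)[cH:3][c:4]1Cl`, how high is the barrier, and how does its value depend on the level at which it is evaluated?

Answer. Two new bonds have to be made: C9-C4 forms and N6-C3 forms. None of the drawn bonds breaks outright. The partners are `CC(=O)[C:9]#[N+:1][N-:6]C` and `Cl[C:4]#[CH:3]`. In the former, C9 carries the acetyl group and is joined through N1 to N6, which carries a methyl group and the formal negative charge, while N1 has the formal positive charge. In the latter, C4 bears the chlorine and C3 bears the hydrogen. Joining C9 to C4 and N6 to C3 closes a five-membered ring, drawn in `CC(=O)[c:9]1[n:1][n:6](C)[cH:3][c:4]1Cl`, where the chlorine stands next to the acetyl-bearing carbon and the formal charges are gone.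

The saddle point and the minima on both sides were optimised at B3LYP-D3(BJ)/def2-SVP; every other level is a single point on those geometries. How high is the climb at the geometry's own level? What does each of the other levels make of it? Before any energy, the convention: what follows is electronic energy at B3LYP-D3(BJ)/def2-SVP in the gas phase wherever nothing else is named, with each barrier counted from the separated molecules.

At the geometry's own level the approach of the two molecules costs a barrier of 6.9 kcal/mol in electronic energy above the separated molecules at B3LYP-D3(BJ)/def2-SVP in the gas phase. The ring closure comes with a reaction energy of -115.9 kcal/mol in electronic energy between the separate, relaxed molecules of the two sides at B3LYP-D3(BJ)/def2-SVP in the gas phase.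

Now the same functional with the other basis set. The single points yield a barrier of 5.4 kcal/mol in electronic energy above the separated molecules at B3LYP-D3(BJ)/6-31G(d)//B3LYP-D3(BJ)/def2-SVP in the gas phase. As for the shift, set against B3LYP-D3(BJ)/def2-SVP, B3LYP-D3(BJ)/6-31G(d)//B3LYP-D3(BJ)/def2-SVP lowers the barrier, counted from the separated molecules, by 1.5 kcal/mol, both in electronic energy in the gas phase.

Next, the second functional with the basis set of the geometry. Here the saddle point stands at a barrier of 6.9 kcal/mol in electronic energy above the separated molecules at PBE0-D3(BJ)/def2-SVP//B3LYP-D3(BJ)/def2-SVP in the gas phase. In the comparison, set against B3LYP-D3(BJ)/def2-SVP, PBE0-D3(BJ)/def2-SVP//B3LYP-D3(BJ)/def2-SVP moves the barrier, counted from the separated molecules, by 0.0 kcal/mol, which counts as about the same, both in electronic energy in the gas phase.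

With the triple-zeta basis set this functional returns a barrier of 8.8 kcal/mol in electronic energy above the separated molecules at PBE0-D3(BJ)/def2-TZVP//B3LYP-D3(BJ)/def2-SVP in the gas phase. Here, set against B3LYP-D3(BJ)/def2-SVP, PBE0-D3(BJ)/def2-TZVP//B3LYP-D3(BJ)/def2-SVP raises the barrier, counted from the separated molecules, by 1.9 kcal/mol, both in electronic energy in the gas phase. The product side then lies at a reaction energy of -119.0 kcal/mol in electronic energy between the separate, relaxed molecules of the two sides at PBE0-D3(BJ)/def2-TZVP//B3LYP-D3(BJ)/def2-SVP in the gas phase.

The third functional comes with the triple-zeta basis set alone. Its single points put the saddle point at a barrier of 10.1 kcal/mol in electronic energy above the separated molecules at ωB97M-V/def2-TZVP//B3LYP-D3(BJ)/def2-SVP in the gas phase. For the shift, set against B3LYP-D3(BJ)/def2-SVP, ωB97M-V/def2-TZVP//B3LYP-D3(BJ)/def2-SVP raises the barrier, counted from the separated molecules, by 3.2 kcal/mol, both in electronic energy in the gas phase.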